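`C/[CH:5]=[CH:6]\CC#N.CC(C)[C:2](=[O:3])[O:1][OH:9]>>C[C@H:5]1[C@@H:6](CC#N)[O:9]1.CC(C)[C:2]([OH:3])=[O:1]`

`C/[CH:5]=[CH:6]\CC#N.Clc1ccc([C:2](=[O:3])[O:1][OH:9])cc1>>C[C@H:5]1[C@@H:6](CC#N)[O:9]1.Clc1ccc([C:2]([OH:3])=[O:1])cc1`

Each of the two reactions drawn here, read from left to right, is an epoxidation of an alkene by a peracid (the Prilezhaev reaction).

The single change between the two structures is the group on C2 of the peracid: the isopropyl member carries an isopropyl group there, the 4-chlorophenyl member a benzene ring with chlorine para to C2. The alkene partner is the same in both, a chain in which C5 bears a methyl group, C6 bears a cyanomethyl group, and the two groups stand cis across the double bond. In each peracid, C2 is doubly bonded to O3 and singly bonded to O1, and O1 is bonded to O9, which carries H9. In both reactions O9 passes to the alkene: C5-O9 and C6-O9 form, and O9-O1 breaks. C5-C6 drops to a single bond. H9 passes from O9 to O3, so O9-H9 breaks and H9-O3 forms. C2-O3 drops to a single bond, and O1-C2 rises to a double bond. The changed group sits on C2, an atom that keeps its three neighbours; O1 and O3, the atoms next to C2, each lose or gain a bond, and C5 and C6 lie in the other molecule. The product from the alkene is an epoxide, a three-membered ring, the same in both reactions. The peracid becomes a carboxylic acid that keeps its group on C2.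

The zero of both barriers is the separated molecules; two barriers that lie 1.0 kcal/mol or less apart count as too close to call; the numbers compared are electronic energies in the gas phase; one set of geometries, from B3LYP-D3(BJ)/def2-SVP, serves both levels. At B3LYP-D3(BJ)/def2-SVP the barrier is 11.8 kcal/mol for the isopropyl member and 11.0 kcal/mol for the 4-chlorophenyl member: the two lie 0.8 kcal/mol apart, too close to call. The barriers at ωB97M-V/def2-TZVP are 24.2 kcal/mol for the isopropyl member and 22.4 kcal/mol for the 4-chlorophenyl member, a gap of 1.8 kcal/mol with the 4-chlorophenyl member as the lower. Going from B3LYP-D3(BJ)/def2-SVP to ωB97M-V/def2-TZVP, the barrier of the isopropyl member moves by +12.4 kcal/mol, that of the 4-chlorophenyl member by +11.4 kcal/mol; with its sign, as the 4-chlorophenyl member's barrier less the isopropyl member's, the gap reads -0.8 kcal/mol and then -1.8 kcal/mol: a move of 1.0 kcal/mol. Among 474 counted pairs that 397 reactions of the class form, a barrier's move has a median size of 11.5 kcal/mol, a gap's move one of 0.7 kcal/mol, and eight of ten gaps move by no more than 1.3 kcal/mol; of the 354 pairs whose gap is called at B3LYP-D3(BJ)/def2-SVP, the order at ωB97M-V/def2-TZVP is the same in 334, the reverse in 2 and too close to call in 18; this pair is one of those counted. If a further pair of this class is in question, what the gap is at B3LYP-D3(BJ)/def2-SVP serves as the estimate at ωB97M-V/def2-TZVP, and eight of ten stay within 1.3 kcal/mol of that; the barriers themselves move at least twice as far: 11.5 kcal/mol in the median against 0.7 kcal/mol; these numbers leave aside how near either level comes to the truth. This pair's gap moves by 1.0 kcal/mol, within the allowance of 1.3 kcal/mol; the order of the two is too close to call at B3LYP-D3(BJ)/def2-SVP and called at ωB97M-V/def2-TZVP, with the 4-chlorophenyl member the lower.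

How often such an estimate holds was counted on some computed cases of the class; for further cases it may hold less often.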